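`C[N+:7]([C-:6](C1OCCO1)[CH:8]=[CH2:2])=[CH2:5]>>C[N:7]1[C:6](C2OCCO2)=[CH:8][CH2:2][CH2:5]1`

`C[N+:7]([C-:6](c1ccccc1F)[CH:8]=[CH2:2])=[CH2:5]>>C[N:7]1[C:6](c2ccccc2F)=[CH:8][CH2:2][CH2:5]1`

One class holds both reactions shown: taken from left to right as drawn, either one is a 1,5-electrocyclisation of a C-vinyl azomethine ylide.

Both members share one open-chain framework on the left-hand side. N7 carries a methyl group, a formal positive charge and a double bond to the methylene end C5. Its single bond leads to C6, which carries a formal negative charge and is joined to the vinyl unit of C8 and C2. The right-hand side of each reaction is an uncharged five-membered ring containing one nitrogen atom. C5-C2 is the new bond, absent on the left-hand side, and it closes the ring. N7-C5 drops to a single bond, C8-C2 drops to a single bond, and C6-C8 rises to a double bond. The one group changed from one member to the other stands on C6 on both sides of each reaction. In the 1,3-dioxolan-2-yl member it is a saturated five-membered ring with two oxygen atoms, joined through the carbon between them. In the 2-fluorophenyl member it is a benzene ring with a fluorine atom on the carbon next to the point of attachment. C6 is an end of C6-C8 and is no end of C5-C2: C8 stands between C6 and C2, and N7 between C6 and C5.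

What is compared throughout is the electronic reaction energy in the gas phase; the same structures, those optimised at B3LYP-D3(BJ)/def2-SVP, are used at both levels; for both members the reaction energy is taken between the reactant and the product, each at its lowest located minimum, right-hand side less left-hand side; reaction energies are ranked with their signs, the more negative being the lower, and not ranked at 1.0 kcal/mol or less apart.

The reaction energies at B3LYP/def2-SVP are -39.6 kcal/mol (the 1,3-dioxolan-2-yl member) and -37.4 kcal/mol (the 2-fluorophenyl member); the 1,3-dioxolan-2-yl member's reaction energy is the lower of the two, by 2.2 kcal/mol.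

Taken at B3LYP-D3(BJ)/def2-SVP, the reaction energy is -39.8 kcal/mol in the 1,3-dioxolan-2-yl member's case and -36.6 kcal/mol in the 2-fluorophenyl member's: a difference of 3.2 kcal/mol, and the 1,3-dioxolan-2-yl member lies lower.

Subtracting the 1,3-dioxolan-2-yl member's reaction energy from the 2-fluorophenyl member's gives the energy of a formal exchange: the 2-fluorophenyl member's reaction forwards, the 1,3-dioxolan-2-yl member's backwards.

Putting B3LYP-D3(BJ)/def2-SVP in place of B3LYP/def2-SVP shifts the 1,3-dioxolan-2-yl member's reaction energy by -0.2 kcal/mol and the 2-fluorophenyl member's by +0.8 kcal/mol; with its sign, the difference is +2.2 kcal/mol before and +3.2 kcal/mol after the change, 1.0 kcal/mol apart.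

Within the class (154 counted pairs from 112 reactions), a reaction energy shifts by 0.6 kcal/mol in the median, a difference by 0.2 kcal/mol (sizes only); eight in ten differences change by 0.8 kcal/mol at most; ranking is possible at B3LYP/def2-SVP for 129 pairs: at B3LYP-D3(BJ)/def2-SVP the ranking comes out the same in 126, opposite in none, too close to call in 3; this pair was itself counted for the class.

If a further pair from the class is to be judged, take the difference at B3LYP-D3(BJ)/def2-SVP to be its value at B3LYP/def2-SVP: within 0.8 kcal/mol of that value eight times out of ten; the ranking is kept in 126 of 129 ranked pairs; for a single reaction energy the median shift is 0.6 kcal/mol: at least twice a difference's 0.2 kcal/mol; the accuracy of either level is not what these counts test.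

The rule, applied to this pair, misses by 1.0 kcal/mol, outside the 0.8 kcal/mol allowed; the 1,3-dioxolan-2-yl member stays the lower member, at B3LYP/def2-SVP and at B3LYP-D3(BJ)/def2-SVP.

How often such an estimate holds was counted on some computed cases of the class; for further cases it may hold less often.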